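`CC(C)(c1ccc(Cl)cc1)[C:9]#[CH:7].C[S:3][OH:2]`

Look at the alkyne and ask what sits on each of its two carbons. C9 is bonded to a carbon that carries two methyl groups and a para-chlorophenyl ring, and C7 is the terminal carbon, with one hydrogen of its own. And the partner? It is a sulfenic acid in which S3 holds a methyl group and O2, and O2 holds H2. Here is the reaction as drawn: `CC(C)(c1ccc(Cl)cc1)[C:9]#[CH:7].C[S:3][OH:2]>>CC(C)(c1ccc(Cl)cc1)/[CH:9]=[CH:7]/[S@:3](C)=[O:2]`.

The step drawn here, read from left to right, is a syn addition of a sulfenic acid to an alkyne over five centres, giving the vinyl sulfoxide.

What is new on the product side, then? You find two new bonds, C9-H2 and C7-S3. What is gone? One bond is lost, O2-H2, so H2 passes from O2 to C9. Between the two alkyne carbons, C9-C7 drops to a double bond. Now look at each end of that double bond. C7 carries S3 and its own hydrogen, and C9 carries the former H2 and the carbon with the two methyl groups and the ring. Which groups share a side? As drawn, S3 and H2 stand on the same side of the double bond, and S3 stands opposite the carbon with the two methyl groups. And the sulfur? S3 now has three partners: its methyl group, C7 and O2. The sulfur-oxygen bond, drawn single in the acid, is drawn double in the product, and O2 carries no hydrogen there. The product is drawn as one configuration at S3, and you have one molecule on this side of the arrow, where the other side has two.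

A reaction energy is the difference between the separate, relaxed molecules of the two sides; the energies are electronic, in the gas phase; both levels are run on one set of geometries, from B3LYP-D3(BJ)/def2-SVP.

At B3LYP/def2-SVP this step's reaction energy is -19.5 kcal/mol; at B3LYP-D3(BJ)/def2-SVP it is -26.3 kcal/mol: the reaction energy shifts by -6.8 kcal/mol.

Over 289 counted steps of this class, the same change of level shifts the reaction energy by -7.2 kcal/mol in the median, by -9.7 kcal/mol to -5.6 kcal/mol in eight of ten; among those counted, this step lies inside that span.

For a further step in this class, the estimate of the reaction energy at B3LYP-D3(BJ)/def2-SVP is the value at B3LYP/def2-SVP less 7.2 kcal/mol, usually to within 2.5 kcal/mol, as far as that span reaches from the median; that margin is on the change of level alone.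

Worked on this step, -19.5 kcal/mol less 7.2 kcal/mol makes -26.7 kcal/mol; the value computed at B3LYP-D3(BJ)/def2-SVP is -26.3 kcal/mol; 0.4 kcal/mol apart, inside the margin.

How often such an estimate holds was counted on some computed cases of the class; for further cases it may hold less often.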